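Let us put the two partners on the board and read off what sits where. The reaction as drawn is `C/[N+:3]([CH2-:8])=[CH:5]\[C:1](C)=O.CO[C:7]#[C:2]C>>CO[C:7]1=[C:2](C)[CH2:8][N:3](C)[C@H:5]1[C:1](C)=O`. On the ylide, N3 carries a methyl group and stands between two carbons. C8 is a methylene end, drawn with a minus sign and bonded to N3. C5 carries one hydrogen and the acetyl group, whose carbonyl carbon is C1, and it is joined to N3 by a double bond. N3 is drawn with a plus sign. On the alkyne, C7 and C2 share the triple bond; C7 bears the methoxy group and C2 bears a methyl group.

Which atoms meet which? The drawing tells us: C5 meets C7 and C8 meets C2, so two bonds form, C5-C7 and C8-C2. The product holds a five-membered ring. Its atoms in sequence are N3, C5, C7, C2 and C8. C7 and C2 stay joined by a double bond there, with the methoxy group on C7 and the methyl group on C2; the N3-C5 double bond drops to a single bond, and N3 keeps its methyl group and C5 its acetyl group. The step drawn here, read from left to right, is a 1,3-dipolar cycloaddition of an azomethine ylide to an alkyne.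

We need two conventions on the board. The setting, unless another is named: electronic energy, B3LYP-D3(BJ)/def2-SVP, the gas phase, with a barrier measured from the complex of the two partners. By bond order is meant the Wiberg bond order in the IAO basis, by charge the IAO charge.

How far apart stand C5 and C7, and C8 and C2, at a point on the climb? Once 26% of the stretch of the path in which the bonds change lies behind, the electronic energy at B3LYP-D3(BJ)/def2-SVP in the gas phase has come to 11.8 kcal/mol above the complex of the two partners; C5-C7 measures 2.48 Å (bond order 0.16), C8-C2 measures 2.52 Å (0.16). Where does the transition state lie? The transition state lies at 33% of the stretch of the path in which the bonds change. How high is that saddle point? The calculation gives a barrier that comes to 12.2 kcal/mol in electronic energy above the complex of the two partners at B3LYP-D3(BJ)/def2-SVP in the gas phase. Beside it stands a barrier that comes to 12.1 kcal/mol in electronic energy above the complex of the two partners at ωB97M-V/def2-TZVP//B3LYP-D3(BJ)/def2-SVP in the gas phase. Is this transition state early or late? Early or late is judged here by the bond orders: on average the two forming bonds have come 22% of their way at the transition state (early under 40%, late over 60%), which makes it early; the place on the way, in per cent of the stretch, is a second measure. The path runs in one stage.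

And on the other side of the transition state, how do those same pairs of atoms stand? Once 49% of the stretch of the path in which the bonds change lies behind, the electronic energy at B3LYP-D3(BJ)/def2-SVP in the gas phase has come to 8.3 kcal/mol above the complex of the two partners; C5-C7 measures 2.21 Å (bond order 0.41), C8-C2 measures 2.19 Å (0.46). At 49% of that stretch the path is not yet at its end: the energy there lies 73.5 kcal/mol above the minimum at the product end of the path. The calculation finds a -65.2 kcal/mol reaction energy in electronic energy between the minima at the two ends of the path at B3LYP-D3(BJ)/def2-SVP in the gas phase.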